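Partner A is `N#CC[N:4]=[N+:5]=[N-:9]`, which bears N4, N5 and N9, and partner B is `[CH2:8]=[C:2](C)COC`, which bears C2 and C8. In partner A the substituted nitrogen N4 carries a methylene group that bears a cyano group, and N9 is the free end of the chain of three nitrogen atoms. In partner B, C2 carries a methyl group and a methoxymethyl group, while C8 is a plain methylene end.

Which bonds have to change? N4-C2 forms and N9-C8 forms, so a ring closes. In the product `COC[C@@:2]1(C)[CH2:8][N:9]=[N:5][N:4]1CC#N` C2 is bonded to four atoms other than hydrogen.

What would one expect from these structures alone? The forecaster reasoned that C8 should be the electron-giving end of the double bond and that N9 should be the electron-seeking end of the nitrogen chain. It reasoned that the cyano group would make the nitrogen partner somewhat keener to accept electrons. The forecaster concluded that N9-C8 should be further along at the saddle point. The forecaster thought that N4-C2 would stay long, since the new bond must go to a carbon that already bears two carbon groups and since N4 should be the weaker acceptor. For the climb, the forecaster argued that additions of this kind onto a plain alkene should be slow, and that joining two molecules would add an entropic cost.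

How long are the two forming bonds at the saddle point? In the optimised structure, where the reacting atoms form a ring of five, N9-C8 at the transition state, 2.12 Å, is shorter than N4-C2, 2.23 Å. The blind forecast of 2.40 Å for N4-C2 at the transition state was 0.17 Å too long. For the other contact, the forecast of 2.15 Å for N9-C8 was 0.03 Å too long, which counts as a hit.

How far has each bond come? For what follows, charges are IAO charges and bond orders are Wiberg bond orders in the IAO basis, at B3LYP-D3(BJ)/def2-SVP. By that count N4-C2 stands at 28% of its change in bond order at the transition state, and N9-C8 stands at 37% of its change in bond order. On the question of the two bonds' relative progress, the blind forecast that N9-C8 would be further along than N4-C2 at the transition state has the numbers leaning in its favour: they put N9-C8 ahead, though not by enough on every measure for a firm call.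

Where does the saddle point lie between the two sides? By the calculation, the saddle point is early, and the path runs in one stage.

Which partner gives electrons? Among the frontier orbitals of the two molecules, the gap from the HOMO of partner B to the LUMO of partner A at B3LYP-D3(BJ)/def2-SVP, 5.3 eV, is smaller than the gap from the HOMO of partner A to the LUMO of partner B at B3LYP-D3(BJ)/def2-SVP, 8.2 eV. In the charges, partner B has given up 0.11 e of charge at the transition state.

How high is the climb? As a convention, barriers are counted from the separated molecules; unless something else is named they are given in free energy (harmonic, 1 atm), in the gas phase, at ωB97M-V/def2-TZVP//B3LYP-D3(BJ)/def2-SVP. The calculation finds a 29.6 kcal/mol barrier in free energy (harmonic, 1 atm) above the separated molecules at ωB97M-V/def2-TZVP//B3LYP-D3(BJ)/def2-SVP in the gas phase. Regarding this height, the blind forecast of 33.0 kcal/mol for the barrier in free energy (harmonic, 1 atm) above the separated molecules at ωB97M-V/def2-TZVP//B3LYP-D3(BJ)/def2-SVP in the gas phase was 3.4 kcal/mol too high.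

Where does the step end? The ring closure comes with a -17.2 kcal/mol reaction energy in free energy (harmonic, 1 atm) between the separate, relaxed molecules of the two sides at ωB97M-V/def2-TZVP//B3LYP-D3(BJ)/def2-SVP in the gas phase.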